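`C[C:1]1(C)[S:9][CH:6]=[CH:3][CH:2]=[C:5]1c1cccc(C#N)c1`

Two methyl groups sit on C1, and its ring neighbour C5 carries a phenyl ring with a cyano group in the meta position, as the reaction drawn here has it: `C[C:1]1(C)[S:9][CH:6]=[CH:3][CH:2]=[C:5]1c1cccc(C#N)c1>>C[C:1](C)=[C:5](c1cccc(C#N)c1)/[CH:2]=[CH:3]\[CH:6]=[S:9]`. As drawn, from left to right, this step is a six-electron ring opening of a 2H-thiopyran, in which the bond from sulfur to the saturated ring carbon breaks, to an open-chain thiocarbonyl compound with a cis middle double bond. The reactant, `C[C:1]1(C)[S:9][CH:6]=[CH:3][CH:2]=[C:5]1c1cccc(C#N)c1`, has a six-membered ring of five carbon atoms and one sulfur atom. S9 stands between C1 and C6. C1 bears no hydrogen: its four bonds go to the two methyl groups, to S9 and to C5. The ring holds two carbon-carbon double bonds, C3-C6 and C5-C2, and the single bond C2-C3 joins them. C2, C3 and C6 each bear one hydrogen, and the aryl group on C5 stands at the end of the C5-C2 double bond next to C1. One bond breaks: S9-C1. The drawn double bonds then change places along the chain of atoms C1, C5, C2, C3, C6 and S9. C1-C5 rises to a double bond, C2-C3 rises to a double bond, and S9-C6 rises to a double bond. C5-C2 drops to a single bond, and C3-C6 drops to a single bond. The product, `C[C:1](C)=[C:5](/[CH:2]=[CH:3]\[CH:6]=[S:9])c1cccc(C#N)c1`, is an open chain with two new ends. At one end, S9 is terminal and has C6 as its one bonded partner, and C6 bears a hydrogen. At the other end, C1 has the two methyl groups and a double bond to C5, which bears the aryl group and C2. In this class one molecule passes through the saddle point; its barriers here are measured from the reactant at its lowest located minimum, at B3LYP-D3(BJ)/def2-SVP, on that level's own geometries and harmonic frequencies, the gas ideal at 1 atm, 298.15 K. To reach a free energy of activation the electronic barrier is corrected for zero-point energy, for thermal enthalpy and, through minus the temperature times its change, for entropy. This step's barrier goes from 22.8 kcal/mol in electronic energy to 21.3 kcal/mol in free energy: by -1.5 kcal/mol. By itself the entropy term is -0.2 kcal/mol: on one molecule's way to the saddle point, translation and nearly all rotation stay as they were. Among 53 steps of this class the correction runs from -2.2 kcal/mol to -1.4 kcal/mol in four cases of five, with -1.6 kcal/mol as its median; the step told here lies inside that range. A margin of 0.6 kcal/mol around the electronic barrier less 1.6 kcal/mol took in at least four in five of these steps: keep it for a further step. Here: 22.8 kcal/mol less 1.6 kcal/mol leaves 21.2 kcal/mol, against 21.3 kcal/mol computed: 0.1 kcal/mol apart, inside the margin. On the same geometries the more reliable ωB97M-V/def2-TZVP gives this step an electronic barrier of 30.8 kcal/mol.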